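Let us read this step off the board: `CC(=O)[C:3]1=[CH:8][C@@H:1]2[C:6](=O)[O:7][C@H:5]1[C:11](Cl)=[CH:2]2>>O=[C:6]=[O:7].CC(=O)[c:3]1[cH:5][c:11](Cl)[cH:2][cH:1][cH:8]1`. What sits on the reacting atoms? Start with the two ring carbons that each have a bond to break, C1 and C5. Each carries one hydrogen beyond its ring bonds. The groups stand one place out. C5 is joined to C3, which bears the acetyl group, and to C11, which bears the chlorine. C1 is joined to C8 and to C2, and each of these carries a hydrogen. You see, then, that both substituents flank C5, while the neighbours of C1 in the carbon ring carry hydrogens alone. C6 is a carbonyl carbon, joined to C1, and O7 links it to C5.

The step drawn here, read from left to right, is a retro-Diels-Alder loss of carbon dioxide from the bicyclic adduct of a 2-pyrone and an alkyne.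

How is the reactant built? Three bridges of two atoms each run between C1 and C5: C8 and C3 with their double bond, C2 and C11 with theirs, and C6 and O7. Take away the third bridge, and the other two make a single ring of six carbons with C1 and C5.

Which bonds go? Two bonds break: C1-C6, a carbon-carbon bond, and C5-O7, a carbon-oxygen bond. Carbon dioxide leaves with C6, O7 and the carbonyl oxygen, and in it O7-C6 rises to a double bond.

What happens to the ring that remains? C1-C2, C1-C8, C11-C5 and C5-C3, all drawn single in the reactant, gain double-bond character. C2-C11 and C8-C3, drawn double in the reactant, end up as bonds of the same benzene ring. Count the hydrogens on that ring: C1, C2, C5 and C8 carry one each on both sides of the arrow. The product has the acetyl group on C3 and the chlorine on C11, with C5 and its hydrogen between them.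

How far have C1-C6 and C5-O7 gone at the top of the climb?

How far a bond has come means the share that it has made of its change in Wiberg bond order between the path's two ends; energies are electronic, at B3LYP-D3(BJ)/def2-SVP, in the gas phase, counted from the minimum at the reactant end of the path. The step has a barrier of 15.0 kcal/mol and a reaction energy of -55.2 kcal/mol. The saddle point has C1-C6 at 1.78 Å (bond order 0.61) and C5-O7 at 1.89 Å (bond order 0.47). On the mean the two breaking bonds have come 40% of their way at the saddle point; the 372 steps of its class computed alike show a median of 39%, eight of ten between 36% and 41%: this step lies at the upper edge of that span, within a point of its end. These steps split at their median reaction energy, -53.4 kcal/mol: the more downhill half has its saddle points at a median of 39%, the other half at 39%: within a point of each other: in this class the two halves do not part; this step is of the more downhill half. Three classes computed alike, in the order of their median reaction energies, each with that median and with the median of how far the bonds have come at its saddle points: this step's class, 372 steps: -53.4 kcal/mol, 39%; a concerted [3,3] rearrangement of an O-allylic thiono compound to the S-allylic thiolo compound, 205 steps: -11.7 kcal/mol, 42%; a 1,3-shift of a silyl group from carbon to oxygen, 171 steps: -7.8 kcal/mol, 54%. Of every 100 steps of this step's class 0 have the bond in C1-C6's place further along at the saddle point, 83 the one in C5-O7's place, and in 17 the two are level or no call can be made; in this step C5-O7 is the further along. In this step's class the bonds have come within 3 points of the class's median in eight of ten or more of the steps: so much to allow for on a next step of the class.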